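`C[C@H:3]([CH:9]=O)/[C:2](N)=[CH:6]\N`

At the saddle point the reacting atoms C3, C2, C6 and C9 form a ring of four. This ring belongs to the saddle point alone; the reactant `C[C@H:3]([CH:9]=O)/[C:2](N)=[CH:6]\N` and the product `C/[CH:3]=[C:2](/N)[C@@H:6](N)[CH:9]=O` are open chains.

What does the step do? In the reactant the aldehyde carbon C9 is bonded to C3, which also bears a methyl group. C3 is joined to C2, and C2 carries an amino group and a double bond to C6. In the product C9 stands on C6. So C3-C9 breaks and C9-C6 forms: the formyl group passes from one end of the three-carbon unit to the other. In the drawn structures C3-C2 rises to a double bond and C2-C6 drops to a single bond.

Where do the geometries come from? The saddle point and the minima on both sides of it were optimised at B3LYP-D3(BJ)/def2-SVP in the gas phase. Each other level is a single point on those structures.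

An energy needs a convention, and here energies are given in electronic energy at B3LYP-D3(BJ)/def2-SVP in the gas phase, unless something else is named, and a barrier is counted from the minimum at the reactant end of the path.

What does the barrier of this step do when the level is changed? How high is it at each level, and what is the energy of the product set against the reactant?

The level with the same basis set comes next to the geometry's own. Set against B3LYP-D3(BJ)/def2-SVP, B3LYP/def2-SVP//B3LYP-D3(BJ)/def2-SVP moves the barrier, counted from the minimum at the reactant end of the path, by 0.5 kcal/mol, which counts as about the same, both in electronic energy in the gas phase.

Then comes the level with another functional and another basis set. Set against B3LYP-D3(BJ)/def2-SVP, ωB97M-V/def2-TZVP//B3LYP-D3(BJ)/def2-SVP moves the barrier, counted from the minimum at the reactant end of the path, by 0.1 kcal/mol, which counts as about the same, both in electronic energy in the gas phase.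

Now the barriers themselves, in the same order of levels. For the migration of the formyl group the calculation finds that, with the saddle point and the minima on both sides kept as optimised at B3LYP-D3(BJ)/def2-SVP, the barrier in electronic energy above the minimum at the reactant end of the path in the gas phase comes to 45.1 kcal/mol at B3LYP-D3(BJ)/def2-SVP, 44.7 kcal/mol at B3LYP/def2-SVP and 45.2 kcal/mol at ωB97M-V/def2-TZVP.

There remains the energy between the two ends of the path. At the geometry's own level the step has a 3.6 kcal/mol reaction energy in electronic energy between the minima at the two ends of the path at B3LYP-D3(BJ)/def2-SVP in the gas phase. The second level yields a 2.8 kcal/mol reaction energy in electronic energy between the minima at the two ends of the path at B3LYP/def2-SVP//B3LYP-D3(BJ)/def2-SVP in the gas phase. The third level assigns to the step a 2.2 kcal/mol reaction energy in electronic energy between the minima at the two ends of the path at ωB97M-V/def2-TZVP//B3LYP-D3(BJ)/def2-SVP in the gas phase.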